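`O=[c:5]1[o:3][c:1](-c2ccccc2)[n:9][n:7]1C(F)(F)F`

Notes to self, reading the structures as drawn. C1 carries a phenyl group, N7 carries a trifluoromethyl group, and C5 carries a carbonyl oxygen outside the ring. N9 has no substituent: its only neighbours are C1 and N7. O3 likewise has only its two ring neighbours, C1 and C5.

The reaction as drawn: `O=[c:5]1[o:3][c:1](-c2ccccc2)[n:9][n:7]1C(F)(F)F>>O=[C:5]=[O:3].FC(F)(F)[N-:7][N+:9]#[C:1]c1ccccc1`.

As drawn, from left to right, this step is a loss of carbon dioxide from a 1,3,4-oxadiazol-2(3H)-one to a nitrile imine.

The reactant is one five-membered ring with a phenyl ring hanging off it. Going round the ring: C5, O3, C1, N9, N7, and back to C5. That makes two ring carbons and three ring heteroatoms, with the two nitrogens bonded to each other. C1 stands between O3 and N9, and C5 stands between O3 and N7.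

Two bonds break, C1-O3 and N7-C5, and these are the two ring bonds that tie the C5 and O3 unit to the rest of the ring. No bond forms between atoms that were apart: every bonded pair in the products is already bonded in the reactant. The bond between the two nitrogens stays, and so do the bonds to the phenyl and trifluoromethyl groups.

C5-O3 rises to a double bond, so C5 ends up with two double bonds to oxygen, in carbon dioxide. The other product is an open chain in which C1-N9 is drawn as a triple bond. There N9 bears a formal positive charge, and N7 bears a formal negative charge.

Gas phase, electronic energies, barriers from the reactant at its lowest located minimum; the geometries come from B3LYP-D3(BJ)/def2-SVP. At M06-2X/def2-TZVP this step's barrier is 54.3 kcal/mol, at ωB97M-V/def2-TZVP 54.2 kcal/mol: a move by -0.1 kcal/mol. Of its class 54 steps are computed alike: for them that move has a median of +0.7 kcal/mol, and eight of ten lie between +0.5 kcal/mol and +1.4 kcal/mol: this step lies under the lower end of that span. Add the class's median to a barrier at M06-2X/def2-TZVP: in eight of ten or more of these steps the sum lay within 0.7 kcal/mol of the barrier at ωB97M-V/def2-TZVP; on a next step of the class allow for as much. This step's own sum, 55.0 kcal/mol, misses its barrier at ωB97M-V/def2-TZVP by 0.8 kcal/mol: more than the allowance; with nothing added the two barriers lie 0.1 kcal/mol apart; this step is one of the 54 steps counted.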